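`C[Si](C)(C)C[C:4]1=[CH:9][N:5](C)[C:7](=[O:8])[C:2]1=O`

A: C4 carries a trimethylsilylmethyl group and is double-bonded to C9, which bears one hydrogen and is joined to N5. N5 carries a methyl group and is bonded to C7, which holds O8 as a carbonyl oxygen. C7 is bonded to C2, another carbonyl carbon, and C2 is bonded to C4. The ring of the reactant has five atoms.

B: And the change as drawn?

A: `C[Si](C)(C)C[C:4]1=[CH:9][N:5](C)[C:7](=[O:8])[C:2]1=O>>C[Si](C)(C)C[C:4](/[CH:9]=[N:5]/C)=[C:2]=O.[C-:7]#[O+:8]`. As drawn, from left to right, this step is a loss of carbon monoxide from a pyrrole-2,3-dione to an imidoylketene.

B: So N5-C7 and C7-C2 break, and C7 leaves with O8. N5-C9 rises to a double bond, C2-C4 rises to a double bond, C7-O8 rises to a triple bond, and C4-C9 drops to a single bond. How high is the saddle point of this step? Is that height one number, or does it move with the kind of energy, the level and the medium?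

A: Take one convention: unless something else is named, an energy here is an electronic energy at ωB97M-V/def2-TZVP on geometries from B3LYP-D3(BJ)/def2-SVP in the gas phase, and a barrier is counted from the reactant at its lowest located minimum. The step has a barrier in electronic energy above the reactant at its lowest located minimum at ωB97M-V/def2-TZVP//B3LYP-D3(BJ)/def2-SVP in the gas phase that comes to 45.8 kcal/mol.

B: That is the bare electronic energy. What comes with zero-point energy?

A: The step then has a barrier in electronic energy with zero-point energy above the reactant at its lowest located minimum at ωB97M-V/def2-TZVP//B3LYP-D3(BJ)/def2-SVP in the gas phase that comes to 42.3 kcal/mol.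

B: Enthalpy?

A: Here the calculation has a barrier in enthalpy above the reactant at its lowest located minimum at ωB97M-V/def2-TZVP//B3LYP-D3(BJ)/def2-SVP in the gas phase that comes to 43.1 kcal/mol.

B: And the free energy of activation?

A: It is the quantity that enters the rate constant of a step, taken between the saddle point and the reactant. The step has a barrier in free energy (harmonic, 1 atm) above the reactant at its lowest located minimum at ωB97M-V/def2-TZVP//B3LYP-D3(BJ)/def2-SVP in the gas phase that comes to 40.6 kcal/mol.

B: With the low modes treated apart?

A: Then the step has a barrier in free energy (low modes after Grimme, 1 atm) above the reactant at its lowest located minimum at ωB97M-V/def2-TZVP//B3LYP-D3(BJ)/def2-SVP in the gas phase that comes to 41.1 kcal/mol.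

B: What does the other standard state give?

A: The step has a barrier in free energy (low modes after Grimme, 1 M) above the reactant at its lowest located minimum at ωB97M-V/def2-TZVP//B3LYP-D3(BJ)/def2-SVP in the gas phase that comes to 41.1 kcal/mol.

B: Now the same geometries under other levels.

A: Keeping the structures of the saddle point and of the minima on both sides as B3LYP-D3(BJ)/def2-SVP gave them, the barrier in electronic energy above the reactant at its lowest located minimum in the gas phase is 47.4 kcal/mol at B3LYP-D3(BJ)/def2-SVP, 44.9 kcal/mol at B3LYP/6-31G(d), 42.1 kcal/mol at B3LYP-D3(BJ)/def2-TZVP, 47.6 kcal/mol at M06-2X/6-31G(d) and 45.8 kcal/mol at ωB97M-V/def2-TZVP.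

B: What does a continuum around the molecule do?

A: For one solvent, going from the gas phase to the SMD (solvation model based on density) continuum model of toluene at B3LYP-D3(BJ)/def2-SVP, in electronic energy, raises the barrier, counted from the reactant at its lowest located minimum, by 3.8 kcal/mol. For the other, going from the gas phase to the SMD (solvation model based on density) continuum model of acetonitrile at B3LYP-D3(BJ)/def2-SVP, in electronic energy, raises the barrier, counted from the reactant at its lowest located minimum, by 6.2 kcal/mol.

B: Where does the step lead?

A: The path has a reaction energy of 37.9 kcal/mol in electronic energy between the minima at the two ends of the path at B3LYP-D3(BJ)/def2-SVP in the gas phase. The step shows a reaction energy of 29.7 kcal/mol in electronic energy between the minima at the two ends of the path at ωB97M-V/def2-TZVP//B3LYP-D3(BJ)/def2-SVP in the gas phase.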